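Let us start with what stands on the board. The alkene is `Fc1ccccc1[CH:1]=[CH2:5]`: C1 carries the ring with a fluorine atom at the position next to the point of attachment, and C5 is a plain methylene end. The oxidant is `C[C:2](=[O:3])[O:10][OH:8]`: a methyl group sits on C2, O3 is the carbonyl oxygen, O10 links C2 to O8, and O8 bears H8. On the product side we draw `Fc1ccccc1[C@H:1]1[CH2:5][O:8]1` and `C[C:2]([OH:3])=[O:10]`. Reading the two sides against each other, C5-O8 forms, C1-O8 forms and H8-O3 forms, while O8-H8 breaks and O8-O10 breaks. A three-membered ring of two carbons and one oxygen appears in the product.

What would somebody say who has only these drawings? The forecaster pictured one event in which the oxygen goes to both carbons while the proton moves and the peroxide bond opens, so the path should run in one stage with no intermediate. It reasoned that the aryl ring should make the alkene a good partner for the oxygen, and that the fluorine should damp this slightly. The forecaster judged the methyl group on C2 to be neutral, so the barrier was expected to be that of an ordinary epoxidation or a little under. On the sequence, the forecaster argued that the peroxide bond should lengthen while the proton still waits. It thought the proton already leans toward O3 in the peracid, so that its transfer would be a closing adjustment once the oxygen has gone. The saddle point was expected to be central.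

Now we walk along the path. Two conventions before any value: by bond order is meant the Wiberg bond order in the IAO basis, and energies are given in electronic energy at B3LYP-D3(BJ)/def2-SVP in the gas phase, unless something else is named, and a barrier is counted from the complex of the two partners.

We stop on the way up and look at how O8 stands between its old partner O10 and the two carbons, and where H8 sits: at 26% of the stretch of the path in which the bonds change the electronic energy at B3LYP-D3(BJ)/def2-SVP in the gas phase is 20.3 kcal/mol above the complex of the two partners, with C5-O8 at 1.99 Å (bond order 0.31), C1-O8 at 2.38 Å (0.15), H8-O3 at 1.66 Å (0.14), O8-H8 at 1.00 Å (0.72), O8-O10 at 1.76 Å (0.61).

Where is the top? The transition state lies at 33% of the stretch of the path in which the bonds change. The climb in the calculation comes out as a barrier of 20.9 kcal/mol in electronic energy above the complex of the two partners at B3LYP-D3(BJ)/def2-SVP in the gas phase. Beside it, on the same geometries, we write a barrier of 30.9 kcal/mol in electronic energy above the complex of the two partners at ωB97M-V/def2-TZVP//B3LYP-D3(BJ)/def2-SVP in the gas phase. As to the height, the blind forecast of 17.0 kcal/mol for the barrier in electronic energy above the complex of the two partners at B3LYP-D3(BJ)/def2-SVP in the gas phase came out 3.9 kcal/mol too low. On the location of the saddle point along the bond changes, the blind forecast that the transition state would be central does not hold: judged by how far the bond changes have come, the transition state is early.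

How do the two carbon-oxygen bonds compare at that top? C5-O8 is further along than C1-O8 at the transition state. And the peroxide bond against the proton: O8-O10 is further along than H8-O3 at the transition state.

Next we ask where each bond crosses its midpoint. For the peroxide bond, O8-O10 is half changed at 34% of the stretch of the path in which the bonds change. For the proton's new bond, H8-O3 is half changed at 79% of that stretch, and along the path H8-O3 and O8-H8 change together. Concerning the sequence, the blind forecast that O8-O10 would change before H8-O3 along the path holds: along the path H8-O3 lags behind O8-O10. The forecast that the path would run in one stage holds: along the path the bonds change in one stage.

What is left is the product end, where we look at the ring closure at C1 and at the proton's new home on O3: at 99% of the stretch of the path in which the bonds change the electronic energy at B3LYP-D3(BJ)/def2-SVP in the gas phase is 23.0 kcal/mol below the complex of the two partners, with C5-O8 at 1.39 Å (bond order 0.97), C1-O8 at 1.78 Å (0.72), H8-O3 at 1.00 Å (0.70), O8-H8 at 1.60 Å (0.15), O8-O10 at 2.40 Å (0.02).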